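Bonds to deal with first. In `C[C:8](=O)[CH2:4][C:5](O)=[C:6](C)C>>C[C:8](=O)[C:6](C)(C)[C:5](O)=[CH2:4]`, C8-C6 forms. C4-C8 breaks. By its class are meant the steps of two public data sets, computed anew, that share its pattern of bonds formed, broken and changed in order between the same elements.

The reactant is an open chain with a ketone at one end and an enol at the other. C8 is the ketone carbon: it carries a methyl group and the carbonyl oxygen, and its third neighbour is C4. C4 is a methylene carbon with two hydrogens, and it stands between C8 and C5. C5 carries the hydroxyl group and is joined to C6 by the carbon-carbon double bond of the enol. C6 carries two methyl groups and bears no hydrogen.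

The acetyl group, which is C8 with its methyl group and oxygen, leaves C4 and attaches at C6, the other end of the three-carbon unit C4, C5, C6. In the same step, C4-C5 rises to a double bond and C5-C6 drops to a single bond. No hydrogen changes its place: the hydroxyl group stays on C5, and C4 keeps its two hydrogens. The reacting atoms are C4, C5, C6 and C8, and at the saddle point they form a ring of four atoms.

The product is an isomer of the reactant. Its new C8-C6 bond makes C6 a quaternary carbon, bearing the acetyl group, C5 and the two methyl groups, and its enol now ends in a methylene carbon, C4.

Barriers from the minimum at the reactant end of the path, in electronic energy, in the gas phase, on geometries optimised at B3LYP-D3(BJ)/def2-SVP. This step's barrier reads 56.5 kcal/mol at M06-2X/def2-TZVP and 57.3 kcal/mol at ωB97M-V/def2-TZVP, a move by +0.8 kcal/mol. In its class, 808 steps computed alike, the same change comes to +0.4 kcal/mol in the median and to between -1.1 kcal/mol and +2.2 kcal/mol in eight of ten: this step lies inside that span. The class's median move, +0.4 kcal/mol, is small: what counts on a next step of this class computed alike is the allowance: the barrier at M06-2X/def2-TZVP with the median added came within 1.8 kcal/mol of the barrier at ωB97M-V/def2-TZVP in eight of ten or more of these steps. For this step too the sum came within the allowance: 56.9 kcal/mol, 0.4 kcal/mol from its barrier at ωB97M-V/def2-TZVP; taken as it is, the barrier at M06-2X/def2-TZVP misses that at ωB97M-V/def2-TZVP by 0.8 kcal/mol; this step is one of the 808 steps counted.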